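`COC[C:8]1=[C:4](C)[CH2:5][S:3](=O)(=O)[CH2:7]1>>COC[C:8]([C:4](C)=[CH2:5])=[CH2:7].O=[S:3]=O`

`CO[C:8]1=[C:4](C)[CH2:5][S:3](=O)(=O)[CH2:7]1>>CO[C:8]([C:4](C)=[CH2:5])=[CH2:7].O=[S:3]=O`

The pair shown is made of two reactions of a single class: each time, from left to right as drawn, a cheletropic loss of sulfur dioxide from a 3-sulfolene to a diene.

The methoxymethyl member and the methoxy member share one left-hand framework: a single five-membered ring made of S3, C5, C4, C8 and C7, with two oxygen atoms on S3, a methyl group on C4 and a double bond between C4 and C8. Each right-hand side holds two molecules: sulfur dioxide, which is S3 with its two oxygen atoms, and an open-chain diene in which C5, C4, C8 and C7 stand in a row, with C5 and C7 as methylene ends. The bonds C5-S3 and C7-S3 break, so the ring is gone on the right-hand side. C5-C4 rises to a double bond, C8-C7 rises to a double bond, and C4-C8 drops to a single bond. The one group that is changed stands on C8, an atom whose bonds change, on the left-hand side and on the right-hand side alike. Its neighbours on C8 are C4 and C7 on each side. In the methoxymethyl member, a methylene carbon is bonded to C8 and carries the oxygen atom with its methyl; in the methoxy member, that oxygen atom is bonded to C8 directly.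

Lower means further towards the negative; at 1.0 kcal/mol or less apart, two reaction energies are too close to call; neither the kind of energy nor the medium changes: each number is an electronic reaction energy in the gas phase; both reaction energies are defined alike: the difference between the separate, relaxed molecules of the two sides, with the left-hand side subtracted; reactants and products keep the structures optimised at B3LYP-D3(BJ)/def2-SVP, at whichever level their energy is computed.

At B3LYP/def2-SVP the methoxymethyl member shows a reaction energy of 4.1 kcal/mol, the methoxy member one of -1.5 kcal/mol: a difference of 5.6 kcal/mol, and the methoxy member lies lower.

The methoxymethyl member's reaction energy at B3LYP-D3(BJ)/def2-SVP amounts to 11.3 kcal/mol, the methoxy member's to 5.0 kcal/mol, so that the methoxy member lies 6.3 kcal/mol lower.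

The difference, the methoxy member's reaction energy less the methoxymethyl member's, is what a formal exchange would cost or give: the methoxy member's reaction forwards together with the methoxymethyl member's backwards.

Putting B3LYP-D3(BJ)/def2-SVP in place of B3LYP/def2-SVP shifts the methoxymethyl member's reaction energy by +7.2 kcal/mol and the methoxy member's by +6.5 kcal/mol; with its sign, the difference is -5.6 kcal/mol before and -6.3 kcal/mol after the change, 0.7 kcal/mol apart.

For 438 counted pairs from 294 reactions of the class, the median shift of a reaction energy is 7.8 kcal/mol in size, the median change of a difference 0.4 kcal/mol; eight in ten differences change by 1.1 kcal/mol or less; ranking is possible at B3LYP/def2-SVP for 334 pairs: at B3LYP-D3(BJ)/def2-SVP the ranking comes out the same in 312, opposite in none, too close to call in 22; the pairs counted for the class include this pair.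

Looking ahead to the next pair of this class, take the difference as it stands at B3LYP/def2-SVP and use that value at B3LYP-D3(BJ)/def2-SVP: eight pairs out of ten stay within 1.1 kcal/mol; of the 334 ranked pairs the ranking survives in 312; single reaction energies are shifted at least twice as much, 7.8 kcal/mol against 0.4 kcal/mol in the median; the counts compare one setting with the other and give no verdict on either level.

For this pair the rule is off by 0.7 kcal/mol, a miss within the 1.1 kcal/mol that covers eight pairs in ten; the methoxy member stays the lower member, at B3LYP/def2-SVP and at B3LYP-D3(BJ)/def2-SVP.

How often such an estimate holds was counted on some computed cases of the class; for further cases it may hold less often.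

A basis as small as def2-SVP describes oxidised sulfur poorly. With the geometries unchanged, a better level, ωB97M-V/def2-TZVP, gives reaction energies of +19.8 kcal/mol for the methoxymethyl member and +14.5 kcal/mol for the methoxy member.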